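What can be read from the drawings before any energy is asked for? The alkene `C/[CH:9]=[CH:8]/Cl` carries a methyl group on C9 and a chlorine on C8, on opposite sides of the double bond. The peracid `C[C:7](=[O:4])[O:10][OH:5]` has an acetyl carbon C7, doubly bonded to O4 and singly bonded to O10; O10 is joined to O5, and O5 bears H5.

The products are `C[C@H:9]1[C@H:8](Cl)[O:5]1` and `C[C:7]([OH:4])=[O:10]`. O5 ends up in a three-membered ring with the two former alkene carbons, so C9-O5 forms and C8-O5 forms. C9-C8 drops to a single bond. On the peracid side O5-O10 breaks and O5-H5 breaks, while H5-O4 forms. In the acetic acid as drawn, O10-C7 rises to a double bond and C7-O4 drops to a single bond. Methyl and chlorine remain on opposite sides in the ring.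

The saddle point and the minima on both sides were optimised at B3LYP-D3(BJ)/def2-SVP in the gas phase; every other level is a single point on those geometries. A sceptic now asks: how much of a quoted barrier belongs to this oxygen transfer, and how much to the level named beside it? How does the number respond to a change of basis set alone? And to a change of both functional and basis set?

Before any energy, the convention has to be fixed: barriers are counted from the separated molecules; unless something else is named they are given in electronic energy, in the gas phase, at B3LYP-D3(BJ)/def2-SVP.

Take the basis set to begin with, leaving the rest alone: going from B3LYP-D3(BJ)/def2-SVP to B3LYP-D3(BJ)/def2-TZVP//B3LYP-D3(BJ)/def2-SVP, in electronic energy in the gas phase, raises the barrier, counted from the separated molecules, by 1.6 kcal/mol. Then the third level: going from B3LYP-D3(BJ)/def2-SVP to M06-2X/def2-TZVP//B3LYP-D3(BJ)/def2-SVP, in electronic energy in the gas phase, raises the barrier, counted from the separated molecules, by 16.0 kcal/mol.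

With the shifts known, what do the barriers themselves amount to? For this transfer of O5 to the chloropropene, on the geometries optimised at B3LYP-D3(BJ)/def2-SVP, the saddle point's and those of the minima on both sides, the barrier in electronic energy above the separated molecules in the gas phase comes to 14.2 kcal/mol at B3LYP-D3(BJ)/def2-SVP, 15.9 kcal/mol at B3LYP-D3(BJ)/def2-TZVP and 30.2 kcal/mol at M06-2X/def2-TZVP.

What is left to ask is the energy between the two sides. At the geometry's own level the epoxide and acetic acid come with a -49.7 kcal/mol reaction energy in electronic energy between the separate, relaxed molecules of the two sides at B3LYP-D3(BJ)/def2-SVP in the gas phase. The second level has a -47.2 kcal/mol reaction energy in electronic energy between the separate, relaxed molecules of the two sides at B3LYP-D3(BJ)/def2-TZVP//B3LYP-D3(BJ)/def2-SVP in the gas phase. The third level has a -54.2 kcal/mol reaction energy in electronic energy between the separate, relaxed molecules of the two sides at M06-2X/def2-TZVP//B3LYP-D3(BJ)/def2-SVP in the gas phase. Outside that comparison, ωB97M-V/def2-TZVP, which benchmarks usually find more accurate, gives this step a barrier of 26.5 kcal/mol on the same geometries. ωB97M-V/def2-TZVP also gives this step a reaction energy of -51.6 kcal/mol, though there it is not clearly the better level.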